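`C[CH:9]1[CH2:6][C:2](=O)[CH:1]1N`

An amino group sits on C1 and a methyl group on C9 of the reactant `C[CH:9]1[CH2:6][C:2](=O)[CH:1]1N`, a cyclobutanone whose carbonyl carbon is C2 and whose remaining ring atom, C6, is a methylene carbon. The products are `C/[CH:9]=[CH:1]\N` and `O=[C:2]=[CH2:6]`. The steps classed with this one are steps that start from one molecule, taken from two public data sets and computed anew; they share one pattern of bonds with it: two carbon-carbon bonds break and two carbon-carbon single bonds become double bonds. The sorting looks at the changing bonds and at which of them share an atom, at nothing beyond in the molecule; the members hold up to 10 non-hydrogen atoms.

What else is attached to the ring? C1 and C9 each carry one hydrogen, C6 carries two, and C2 carries none. C1 and C9 are directly bonded, so the amino and methyl groups stand on neighbouring ring carbons.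

Which ring bonds are lost? C1-C2 breaks, and C9-C6 breaks. These two bonds lie on opposite sides of the ring and share no atom.

What becomes of the other two ring bonds? C1-C9 rises to a double bond, and C6-C2 rises to a double bond. One cyclic molecule has become two open-chain molecules.

What is new in each product? The first is an enamine, with the amino group on C1, the methyl group on C9, and those two groups drawn on the same side of the new double bond. The second is ketene, in which C2 is doubly bonded to both its oxygen and the methylene carbon C6.

One level throughout, B3LYP-D3(BJ)/def2-SVP, gas phase, geometries and harmonic frequencies included; in this class one molecule passes through the saddle point; each barrier is taken from the minimum at the reactant end of the path. The zero-point energy is the vibrational energy left at absolute zero; the saddle point's share less the starting point's is added to the electronic barrier. In electronic energy the barrier is 43.4 kcal/mol, with zero-point energy 41.4 kcal/mol: this step's correction comes to -2.0 kcal/mol. The class is counted over 63 steps: their median correction is -3.1 kcal/mol, and four in five of them fall between -4.4 kcal/mol and -2.0 kcal/mol; the step told here lies at the upper end of that range. With only the electronic barrier of a further step in hand: take off 3.1 kcal/mol, keep 1.3 kcal/mol as margin; at least four of five counted steps lay inside. On this step the rule predicts 40.3 kcal/mol, the calculation finds 41.4 kcal/mol, 1.1 kcal/mol away, inside the margin.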